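`C/[CH:3]=[N+:7](/C)[O-:6].FC(F)(F)[N:4]=[CH2:5]`

Which bonds between the labelled atoms C3, N4, C5, O6 and N7 have to be made and broken in `C/[CH:3]=[N+:7](/C)[O-:6].FC(F)(F)[N:4]=[CH2:5]>>C[C@@H:3]1[N:7](C)[O:6][CH2:5][N:4]1C(F)(F)F`? As drawn, from left to right, this step is a 1,3-dipolar cycloaddition of a nitrone to an imine.

What are the two molecules on the left? In the nitrone, C3 is doubly bonded to N7. C3 carries a methyl group and one hydrogen, N7 carries a methyl group and a formal positive charge, and O6, bonded to N7, carries a formal negative charge. In the imine, the methylene end, C5, is doubly bonded to N4, and N4 bears the trifluoromethyl group.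

Which bonds are new on the product side? Two bonds form: C3-N4 and O6-C5.

Which bonds are gone? No atom leaves either molecule, and no bond is lost outright. C3-N7 drops to a single bond, and N4-C5 drops to a single bond.

What stands on the right? A single neutral molecule with a five-membered ring, running C3, N4, C5, O6, N7 and back to C3. The formal charges are gone. C3 is drawn as a stereocentre with one defined configuration.

All energies are electronic energies in the gas phase; reaction energies are differences between the separate, relaxed molecules of the two sides; only the level of the energy changes: the geometries are those of B3LYP-D3(BJ)/def2-SVP. For this step the calculation gives a reaction energy of -21.5 kcal/mol at B3LYP/def2-SVP and of -28.3 kcal/mol at B3LYP-D3(BJ)/def2-SVP: the reaction energy shifts by -6.8 kcal/mol. Over 73 counted steps of this class, the median shift is -7.5 kcal/mol, with eight of ten between -8.5 kcal/mol and -6.2 kcal/mol; this step is among those counted and lies inside that span. On a further step of the class, the reaction energy at B3LYP-D3(BJ)/def2-SVP is estimated as the one at B3LYP/def2-SVP less 7.5 kcal/mol, give or take 1.3 kcal/mol (how far the span above reaches from its median); the margin tells how well the one level can stand in for the other in this class, not how accurate either is. Applied to this step, the rule turns -21.5 kcal/mol into -29.0 kcal/mol (less 7.5 kcal/mol), where B3LYP-D3(BJ)/def2-SVP gives -28.3 kcal/mol; the difference, 0.7 kcal/mol, is inside the margin.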